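Start with what is drawn. Every member is an unsaturated primary amide, and the methyl member `C/[CH:8]=[CH:1]/[C:2]([NH2:6])=[O:3]` serves as the pattern. The amide carbon C2 bears the oxygen O3 and the amino nitrogen N6. C2 is joined to the alkene carbon C1, and C1 is double-bonded to C8. The group that varies sits on C8, the alkene carbon that stands away from the amide. Written out with labels, the change is `C/[CH:8]=[CH:1]/[C:2](=[O:3])[NH2:6]>>C[C@H:8]([CH:1]=[C:2]=[O:3])[NH2:6]`.

In all four members the amino group moves. C2-N6 breaks and N6-C8 forms. The alkene bond between C1 and C8 drops to a single bond, and C2-C1 rises to a double bond. What remains at C2 is a ketene, and C8 ends up as a saturated carbon that carries the amine. At the transition state N6, C2, C1 and C8 form a ring of four atoms, and O3 stands outside that ring.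

Now the differences. The methyl member has a saturated carbon on C8. The other three put an unsaturated carbon there. The carbamoyl member `NC(=O)/[CH:8]=[CH:1]/[C:2]([NH2:6])=[O:3]` has a second amide group on C8, which gives the alkene one amide at each end. The 1-hydroxyvinyl member `C=C(O)/[CH:8]=[CH:1]/[C:2]([NH2:6])=[O:3]` has a second alkene on C8, and the carbon attached to C8 also bears a hydroxyl group. The ethynyl member `C#C/[CH:8]=[CH:1]/[C:2]([NH2:6])=[O:3]` has a terminal alkyne on C8. In every case the varied group is attached directly to the carbon that takes up the nitrogen.

What would one make of this from the structures alone? The forecaster reasoned that the migrating nitrogen would take the greater share of the bonding electrons with it on leaving C2. It pictured the three-carbon unit as an allyl-like fragment with positive and radical character at C8 and C2. A group on C8 that pushes electrons in, or that spreads out an unpaired electron, should then ease the shift. The forecaster judged that the 1-hydroxyvinyl group would do both and would give the smallest climb. The ethynyl group was expected to come next, conjugating but giving no net push. The forecaster thought that the carbamoyl group would spread an unpaired electron but would work against the positive character at C8. It reasoned that the methyl group would offer no conjugation and would give the largest climb.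

For the energies, the level is ωB97M-V/def2-TZVP//B3LYP-D3(BJ)/def2-SVP in the gas phase and the energies are given in electronic energy, unless something else is named; a barrier is counted from the minimum at the reactant end of the path. On the order of the four barriers, the blind forecast that the barriers would rise in the order the 1-hydroxyvinyl member, the ethynyl member, the carbamoyl member and the methyl member does not hold: in rising order of the barrier in electronic energy above the minimum at the reactant end of the path at ωB97M-V/def2-TZVP//B3LYP-D3(BJ)/def2-SVP in the gas phase: the 1-hydroxyvinyl member, 58.2 kcal/mol; the carbamoyl member, 60.5 kcal/mol, and the methyl member, 60.6 kcal/mol, about the same; the ethynyl member, 61.9 kcal/mol. The spread across the members comes out as a range of 3.7 kcal/mol between the lowest and the highest value of the barrier in electronic energy above the minimum at the reactant end of the path at ωB97M-V/def2-TZVP//B3LYP-D3(BJ)/def2-SVP in the gas phase in the series.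

How does the transition state itself look from member to member? For the quantities that follow, charges are IAO charges and bond orders are Wiberg bond orders in the IAO basis, at B3LYP-D3(BJ)/def2-SVP. As for its place on the path, the transition state is central in all four members. In the pattern compound, the two forming and breaking bonds have made 42% of their change in bond order on average at the transition state of the methyl member, and the calculation finds C2-N6 measuring 1.55 Å. The breaking bond in the other three shows C2-N6 measuring 1.54 Å at the transition state of the carbamoyl member, C2-N6 measuring 1.55 Å at the transition state of the 1-hydroxyvinyl member and C2-N6 measuring 1.56 Å at the transition state of the ethynyl member.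

The carbon that receives the nitrogen is the one next to the varied group. There the computed charges are 0.07 e on C8 at the transition state of the methyl member, 0.00 e on C8 at the transition state of the carbamoyl member and 0.03 e on C8 at the transition state of the 1-hydroxyvinyl member. The alkyne compound has 0.02 e on C8 at the transition state of the ethynyl member. Does the charge on C8 go along with the barrier?

Among the four members, in two of the three pairs that differ in both, the lower barrier in electronic energy above the minimum at the reactant end of the path at ωB97M-V/def2-TZVP//B3LYP-D3(BJ)/def2-SVP in the gas phase goes with the more positive charge on C8 at the transition state, in the other one with the more negative: the two do not go one way together; in two further pairs the barrier differs though that charge does not.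

Now the two ends of the path. A ketene and a free amine replace an amide conjugated with an alkene, and the cost of that exchange is the next quantity to look at. The optimised minima yield a reaction energy for the methyl member of 22.2 kcal/mol in electronic energy between the minima at the two ends of the path at ωB97M-V/def2-TZVP//B3LYP-D3(BJ)/def2-SVP in the gas phase. With the second amide on C8 the result is a reaction energy for the carbamoyl member of 20.1 kcal/mol in electronic energy between the minima at the two ends of the path at ωB97M-V/def2-TZVP//B3LYP-D3(BJ)/def2-SVP in the gas phase. With the hydroxyl-bearing alkene on C8 it is a reaction energy for the 1-hydroxyvinyl member of 21.1 kcal/mol in electronic energy between the minima at the two ends of the path at ωB97M-V/def2-TZVP//B3LYP-D3(BJ)/def2-SVP in the gas phase. The terminal alkyne brings a reaction energy for the ethynyl member of 24.2 kcal/mol in electronic energy between the minima at the two ends of the path at ωB97M-V/def2-TZVP//B3LYP-D3(BJ)/def2-SVP in the gas phase. Does the reaction energy go along with the barrier here?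

Among the four members, in every pair that differs in both, the lower barrier in electronic energy above the minimum at the reactant end of the path at ωB97M-V/def2-TZVP//B3LYP-D3(BJ)/def2-SVP in the gas phase goes with the lower reaction energy between the minima at the two ends of the path; in one further pair the barrier differs though the reaction energy does not.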